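Student: How high is the barrier for turning `C[C@H]1CC[C@]1(C)OO` into `C[C@H](OO)C1(C)CC1`, and what does the transition state look like?

Tutor: Let me begin with what a forecaster thought on seeing only the structures. The forecaster pictured a double shift in which two single bonds swap partners on neighbouring carbons. It reasoned that such a four-centre exchange should be geometrically awkward and electronically costly. The forecaster argued that trading one small ring for another would leave a small driving force, so that the barrier would have to be paid as distortion. It thought that the bond from carbon to a peroxide oxygen would be somewhat weak and polarizable, and that the methyl groups would stabilise developing positive charge on the carbons. The forecaster concluded that these helps should trim the cost only slightly. For the geometry, the forecaster reasoned that the two carbons across the ring diagonal would already be close, so that their new bond should be only moderately stretched at the saddle point. It expected the oxygen to start farther from its new carbon and to be roughly midway to its final length. The forecaster assumed synchronous bond changes and a nearly thermoneutral reaction, and it guessed a central transition state.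

Now read the drawing for yourself: `C[C@H:9]1[CH2:7]C[C@:5]1(C)[O:2]O>>C[C@H:9]([O:2]O)[C:5]1(C)C[CH2:7]1`. The reactant holds a four-membered carbon ring, the product a three-membered one. C9-C7 breaks and C5-O2 breaks, while C5-C7 forms and C9-O2 forms. The reacting atoms C5, C7, C9 and O2 make a ring of four atoms at the transition state.

Take the carbon-carbon bond that closes the new ring. The optimised saddle point has C5-C7 at 1.92 Å at the transition state, on the way to C5-C7 at 1.51 Å at the product end of the path. On this distance, the blind forecast of 1.92 Å for C5-C7 at the transition state is exactly the calculated value and counts as a hit. Next comes the oxygen's new attachment, where the same structure shows C9-O2 at 2.26 Å. The forecast of 1.95 Å for C9-O2 is 0.31 Å shorter than the calculated value. The two departing bonds stand as C9-C7 at 2.22 Å and C5-O2 at 2.10 Å.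

How far has each bond come? A word on definitions: the charges are IAO charges and the bond orders are of Wiberg's kind, in the IAO basis, at B3LYP-D3(BJ)/def2-SVP. On the breaking side, C5-O2 has made 75% of its change in bond order at the transition state, and C9-C7 has made 61% of its change in bond order. On the forming side, C5-C7 has made 37% of its change in bond order, and C9-O2 has made 20% of its change in bond order. The forecaster's guess of synchronous bond changes does not hold: in bond order, breaking runs ahead of forming. In the calculation, the four forming and breaking bonds have made 48% of their change in bond order on average. As for where the saddle point lies on the path, the blind forecast that the transition state would be central holds: the transition state is central.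

That leaves the energy, and a convention is needed for it: unless something else is named, an energy here is an electronic energy at ωB97M-V/def2-TZVP on geometries from B3LYP-D3(BJ)/def2-SVP in the gas phase, and a barrier is counted from the minimum at the reactant end of the path. The two ends of the path are separated by a 6.8 kcal/mol reaction energy in electronic energy between the minima at the two ends of the path at ωB97M-V/def2-TZVP//B3LYP-D3(BJ)/def2-SVP in the gas phase. At this level, the reaction is more uphill than the nearly thermoneutral one that the forecaster assumed. The climb to the saddle point comes out as an 88.8 kcal/mol barrier in electronic energy above the minimum at the reactant end of the path at ωB97M-V/def2-TZVP//B3LYP-D3(BJ)/def2-SVP in the gas phase. Concerning that height, the blind forecast of 46.0 kcal/mol for the barrier in electronic energy above the minimum at the reactant end of the path at ωB97M-V/def2-TZVP//B3LYP-D3(BJ)/def2-SVP in the gas phase lies 42.8 kcal/mol under the calculated value.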